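`CS[C:5](=[S:8])[O:6][c:2]1ccccc1Cl`

You have to make C2-S8 and break C2-O6 in this reaction: `CS[C:5](=[S:8])[O:6][c:2]1ccccc1Cl>>CS[C:5]([S:8][c:2]1ccccc1Cl)=[O:6]`. The step drawn here, read from left to right, is a 1,3 shift of an aryl group from oxygen to sulfur in O-aryl thiono compounds. What are you looking at on the left? The reactant is a dithiocarbonate ester. Its central carbon, C5, carries three things: a methylthio group, a double bond to S8 and a single bond to O6. O6 links C5 to C2, a carbon of a benzene ring. What sits next to C2? One of its two ring neighbours bears a chlorine atom, and the other bears a hydrogen. Now trace the chain from the ring: C2 is joined to O6, O6 to C5, and C5 to S8. What is new on the right? C2-S8 forms and C2-O6 is lost, while O6-C5 rises to a double bond and C5-S8 drops to a single bond. The ring carbon C2 now bears sulfur, and C5 is a carbonyl carbon with O6 as its oxygen. Gas phase, electronic energies, barriers from the reactant at its lowest located minimum; the geometries come from B3LYP-D3(BJ)/def2-SVP. From B3LYP-D3(BJ)/def2-SVP to B3LYP-D3(BJ)/def2-TZVP this step's barrier goes from 40.5 kcal/mol to 38.0 kcal/mol: by -2.5 kcal/mol. The moves of 253 steps computed alike in its class have the median -2.3 kcal/mol; eight of ten moves range from -2.5 kcal/mol to -1.9 kcal/mol: this step lies at the lower edge of that span. For a next step of this class computed alike, add the class's median to its barrier at B3LYP-D3(BJ)/def2-SVP and allow 0.4 kcal/mol either way for the barrier at B3LYP-D3(BJ)/def2-TZVP: in eight of ten cases or more a counted step stayed within the allowance. If nothing is added, this step's barrier at B3LYP-D3(BJ)/def2-SVP is 2.5 kcal/mol off the one at B3LYP-D3(BJ)/def2-TZVP; once the median is added the distance is 0.2 kcal/mol (the sum: 38.2 kcal/mol): within the allowance. This step belongs to the 253 steps counted.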